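Question: how high is the barrier of the double hydrogen shift that turns `C#C[C:6](=[O:7])[C@H]1[CH2:4][NH:3]1` into `C#C[C@@H](O)[C@H]1C=N1`, and what do the other levels give on the same structures?

Answer. At the saddle point the reacting atoms form a ring of six: C6, O7, H3, N3, C4 and H4. The labelled reaction is `C#C[C:6]([C@@H]1[NH:3][CH2:4]1)=[O:7]>>C#C[C@H:6]([C@@H]1[N:3]=[CH:4]1)[OH:7]`. In the reactant, N3 carries H3 and the ring carbon C4 carries H4, while C6 is the carbonyl carbon with O7 on it and the ethynyl group beside it. Two hydrogen atoms change places in the same step. C4-H4 breaks and C6-H4 forms, which puts a hydrogen on the former carbonyl carbon. N3-H3 breaks and O7-H3 forms, which makes a hydroxyl group. O7-C6 drops to a single bond, and C4-N3 rises to a double bond inside the three-membered ring of the product.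

The saddle point and the minima on both sides were optimised at B3LYP-D3(BJ)/def2-SVP; every other level enters as a single point on those structures. What does the step cost, and how does the figure differ from level to level? One convention is needed before any energy: unless something else is named, an energy here is an electronic energy at B3LYP-D3(BJ)/def2-SVP in the gas phase, and a barrier is counted from the minimum at the reactant end of the path.

For the climb to the saddle point, keeping the structures of the saddle point and of the minima on both sides as B3LYP-D3(BJ)/def2-SVP gave them, the barrier in electronic energy above the minimum at the reactant end of the path in the gas phase is 82.8 kcal/mol at B3LYP-D3(BJ)/def2-SVP, 83.2 kcal/mol at B3LYP/def2-SVP and 86.6 kcal/mol at ωB97M-V/def2-TZVP.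

The energy between the two ends of the path is a separate matter. The geometry's own level yields a reaction energy of 28.7 kcal/mol in electronic energy between the minima at the two ends of the path at B3LYP-D3(BJ)/def2-SVP in the gas phase. Leaving out the dispersion term, one obtains a reaction energy of 28.6 kcal/mol in electronic energy between the minima at the two ends of the path at B3LYP/def2-SVP//B3LYP-D3(BJ)/def2-SVP in the gas phase. The third level returns a reaction energy of 24.6 kcal/mol in electronic energy between the minima at the two ends of the path at ωB97M-V/def2-TZVP//B3LYP-D3(BJ)/def2-SVP in the gas phase.

Now the shifts of the barrier, in the same order. For the dispersion term, at B3LYP-D3(BJ)/def2-SVP, in electronic energy, the D3(BJ) dispersion term moves the barrier, counted from the minimum at the reactant end of the path, by 0.5 kcal/mol, which counts as about the same. As for the third level, going from B3LYP-D3(BJ)/def2-SVP to ωB97M-V/def2-TZVP//B3LYP-D3(BJ)/def2-SVP, in electronic energy in the gas phase, raises the barrier, counted from the minimum at the reactant end of the path, by 3.8 kcal/mol.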